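In `C[c:4]1[n:10][n:11][cH:5][n:1][n:7]1.FC(F)(F)[CH:9]=[CH2:2]>>C[C@@:4]12[N:10]=[N:11][C@@H:5]([N:1]=[N:7]1)[CH2:2][C@@H:9]2C(F)(F)F` two bonds have to be made, C4-C9 and C5-C2. No bond has to be broken outright: every other bond that changes stays in place and changes its order.

Which atoms are these? One reactant, `C[c:4]1[n:10][n:11][cH:5][n:1][n:7]1`, is a six-membered ring of four nitrogen atoms and two carbon atoms. The two carbon atoms stand opposite each other in that ring, and each has two nitrogen neighbours. C4 bears the methyl group and C5 bears a hydrogen. The other reactant, `[CH2:2]=[CH:9]C(F)(F)F`, is an alkene: C9 bears the trifluoromethyl group and C2 is its methylene end.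

Which end of the alkene goes to which ring carbon? As drawn, C9 joins C4, the carbon with the methyl group, and C2 joins C5, the carbon with the hydrogen. The methyl group and the trifluoromethyl group therefore stand on adjacent carbons in `C[C@]12N=N[C@H](C[C@@H]1C(F)(F)F)N=N2`.

What becomes of the other bonds? C4-N7, C4-N10, N1-C5 and N11-C5 each drop to a single bond. N7-N1 and N10-N11 each rise to a double bond. In the alkene, C9-C2 drops to a single bond.

What does the product look like? C4 and C5 are bridgeheads, linked by three bridges of two atoms each: N10 and N11, N7 and N1, C9 and C2. C4 has four single bonds, to the methyl carbon, N7, N10 and C9. C5 has four as well, to its hydrogen, N1, N11 and C2. All four nitrogen atoms remain in the molecule, as two nitrogen-nitrogen double bonds.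

How high is the barrier on the way to this bicyclic structure?

Each number in a solvent rests on single points at the gas-phase geometries, in electronic energy at B3LYP-D3(BJ)/def2-SVP, and is set against the gas phase; the barrier is counted from the complex of the two partners; up to 0.5 kcal/mol counts as about the same. The calculation finds a barrier of 18.4 kcal/mol in the gas phase.

The conductor-like model lowers the barrier by 1.3 kcal/mol in acetonitrile and lowers it by 0.6 kcal/mol in toluene. SMD lowers the barrier by 0.6 kcal/mol in acetonitrile and raises it by 0.8 kcal/mol in toluene. For toluene SMD leaves the barrier 1.4 kcal/mol above the conductor-like model's, the larger of the two gaps between the models.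

Charges are IAO charges. The labelled atoms are, as drawn, the ring atoms C4, N10, N11, C5, N1 and N7 and the two alkene carbons C9 and C2, and the bonds changing at them are the new C4-C9 and C5-C2, the ring bonds C4-N7, C4-N10, N1-C5, N11-C5, N7-N1 and N10-N11, and the alkene bond C9-C2. The labelled atoms bear about as much charge, whatever its sign, at the transition state as at the reactant end of the path. In every 100 steps computed alike whose labelled atoms bear about as much charge, signs aside, at the transition state, acetonitrile in the conductor-like model lowers the barrier in 51, raises it in 16 and leaves it about the same in 33: this step belongs to the 51 with the lower barrier; in SMD acetonitrile lowers this step's barrier.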